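`C[N+:8](C)([CH2:4][CH3:5])[CH-:2]c1ccco1`

Two methyl groups, an ethyl chain and the carbon C2 sit on the positively charged nitrogen N8 in the reaction drawn as `C[N+:8](C)([CH2:4][CH3:5])[CH-:2]c1ccco1>>[CH2:5]=[CH2:4].C[N:8](C)[CH2:2]c1ccco1`. The step drawn here, read from left to right, is an alpha',beta elimination of a free ammonium ylide over five centres, the ylide carbon taking the beta hydrogen, giving an alkene and a tertiary amine. The single reactant, `[CH3:5][CH2:4][N+:8](C)(C)[CH-:2]c1ccco1`, carries the formal positive charge on N8 and the formal negative charge on C2, the atom directly bonded to it. C2 bears one hydrogen and a furan ring, attached at the ring carbon next to the oxygen. The ethyl chain is attached to N8 through its methylene carbon C4, and its terminal methyl carbon C5 bears three hydrogens, one of which is H5. Three atoms, N8, C4 and C5, stand between C2 and H5 in the drawing. Two bonds break, H5-C5 and C4-N8. One bond forms, H5-C2, and C5-C4 rises to a double bond. The products are two separate molecules: ethene, `[CH2:5]=[CH2:4]`, built from C4 and C5, and the amine `C[N:8](C)[CH2:2]c1ccco1`, in which N8 is neutral and bears three carbon substituents, and the uncharged C2 is a methylene carbon holding H5 between N8 and the furan ring. B3LYP-D3(BJ)/def2-SVP for energies, geometries and harmonic frequencies alike, an ideal gas at 298.15 K and 1 atm; in this class one molecule passes through the saddle point, and barriers count from the reactant at its lowest located minimum. To the electronic barrier are added the changes in zero-point energy and thermal enthalpy and the entropy term, which is minus the temperature times the change in entropy. This step's correction, -3.7 kcal/mol, is the barrier in free energy, 6.3 kcal/mol, less the electronic barrier, 10.0 kcal/mol. Taken alone the entropy term amounts to -0.2 kcal/mol; with one molecule, translation is kept and rotation nearly so, and what changes is vibration. The median of the corrections over 35 counted steps of this class is -2.9 kcal/mol; between -4.2 kcal/mol and -1.5 kcal/mol lie four of five; the step told here lies inside that range. The rule to carry over: electronic barrier less 2.9 kcal/mol gives the barrier in free energy, within 1.4 kcal/mol for at least four in five counted steps. 10.0 kcal/mol less 2.9 kcal/mol leaves 7.1 kcal/mol; computed: 6.3 kcal/mol; the gap, 0.8 kcal/mol, lies inside the margin. With the geometries unchanged, a better level, ωB97M-V/def2-TZVP, gives this step an electronic barrier of 20.8 kcal/mol.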